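`Clc1ccc([CH:9]=[N+:8]=[N-:7])cc1.C[C:6]1=[CH:2]C1`

Two bonds have to be made in this step, and they are C9-C2 and N7-C6. No bond is broken outright. The partners are `Clc1ccc([CH:9]=[N+:8]=[N-:7])cc1`, in which C9 carries the chlorophenyl ring and is joined through N8 to the terminal N7, and `C[C:6]1=[CH:2]C1`, a three-membered ring whose double bond runs between the methyl-bearing C6 and C2. C2-C6 and C9-N8 each drop to a single bond, and the product `C[C@:6]12C[C@H:2]1[C@@H:9](c1ccc(Cl)cc1)[N:8]=[N:7]2` keeps the three-membered ring, now sharing C2-C6 with a new five-membered ring. At the transition state the reacting atoms C9, N8, N7, C6 and C2 form a ring of five.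

The structures tell which atoms are joined; they are silent on the energy. How high does the saddle point lie above the two molecules? And how does the answer depend on the level of theory at which the same geometries are evaluated? A number is meaningful only with its convention, which here is the following: barriers are counted from the separated molecules; unless something else is named they are given in electronic energy, in the gas phase, at ωB97M-V/def2-TZVP//B3LYP-D3(BJ)/def2-SVP. Under that convention the calculation finds a barrier of 11.3 kcal/mol in electronic energy above the separated molecules at ωB97M-V/def2-TZVP//B3LYP-D3(BJ)/def2-SVP in the gas phase.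

This is one of several values for one and the same saddle point. Side by side, on the geometries optimised at B3LYP-D3(BJ)/def2-SVP, the saddle point's and those of the minima on both sides, the barrier in electronic energy above the separated molecules in the gas phase comes to 7.8 kcal/mol at B3LYP-D3(BJ)/def2-SVP, 14.8 kcal/mol at B3LYP/6-31G(d), 6.8 kcal/mol at B3LYP-D3(BJ)/6-31G(d), 9.5 kcal/mol at PBE0-D3(BJ)/def2-TZVP and 11.3 kcal/mol at ωB97M-V/def2-TZVP.

Each alternative can then be referred to the level that supplied the geometries. For the functional used with its correction removed, set against B3LYP-D3(BJ)/def2-SVP, B3LYP/6-31G(d)//B3LYP-D3(BJ)/def2-SVP raises the barrier, counted from the separated molecules, by 7.0 kcal/mol, both in electronic energy in the gas phase. With the correction kept and only the basis exchanged, set against B3LYP-D3(BJ)/def2-SVP, B3LYP-D3(BJ)/6-31G(d)//B3LYP-D3(BJ)/def2-SVP moves the barrier, counted from the separated molecules, by 1.0 kcal/mol, which counts as about the same, both in electronic energy in the gas phase. For the remaining hybrid functional, set against B3LYP-D3(BJ)/def2-SVP, PBE0-D3(BJ)/def2-TZVP//B3LYP-D3(BJ)/def2-SVP raises the barrier, counted from the separated molecules, by 1.7 kcal/mol, both in electronic energy in the gas phase.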